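`[N-:6]=[N+:3]=[O:9].CC(C)(C)[CH:2]=[C:1](C)C`

Look at the two bonds that have to be made, O9-C1 and N6-C2, in the reaction `[N-:6]=[N+:3]=[O:9].CC(C)(C)[CH:2]=[C:1](C)C>>CC(C)(C)[C@H:2]1[N:6]=[N:3][O:9][C:1]1(C)C`. The step drawn here, read from left to right, is a 1,3-dipolar cycloaddition of nitrous oxide to an alkene.

Start with the partners. In `[N-:6]=[N+:3]=[O:9]` you have a chain of three atoms, N6, N3 and O9, with N3 in the middle, a formal minus charge on N6 and a formal plus charge on N3. The two ends of that chain, N6 and O9, are the atoms that take on new bonds. In `CC(C)(C)[CH:2]=[C:1](C)C` the double bond runs between C1 and C2. C2 carries a hydrogen and a tert-butyl group, and C1 carries two methyl groups.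

Now read the other side of the arrow, `CC(C)(C)[C@H:2]1[N:6]=[N:3][O:9][C:1]1(C)C`, and go around its ring: C1, C2, N6, N3, O9 and back to C1. Count the atoms that the new bonds tie together: the three of the chain and the two of the alkene's double bond give you the five of the ring. C2 keeps its tert-butyl group and its hydrogen, and C1 keeps its two methyl groups. Nothing in the drawing breaks outright. C1-C2 drops to a single bond, and O9-N3 drops to a single bond. N6 and N3 stand joined by a double bond on both sides of the drawing, and the drawing has one arrow and no intermediate.

You have the structures, so walk the path from the reactant end. To do that, read every energy as electronic energy at B3LYP-D3(BJ)/def2-SVP in the gas phase unless the sentence names something else, and every barrier as measured from the complex of the two partners. Also, the charges are IAO charges and the bond orders are of Wiberg's kind, in the IAO basis.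

Keep your eye on O9-C1 and N6-C2. The point at 26% of the stretch of the path in which the bonds change has an electronic energy at B3LYP-D3(BJ)/def2-SVP in the gas phase of 24.6 kcal/mol above the complex of the two partners, with 2.29 Å for O9-C1 (bond order 0.16), 2.20 Å for N6-C2 (0.24).

Where does the transition state lie? 42% of the stretch of the path in which the bonds change lies before the transition state.

How high does it stand? The calculation gives a barrier of 26.9 kcal/mol at B3LYP-D3(BJ)/def2-SVP in the gas phase, in electronic energy, above the complex of the two partners. Beside that stands a barrier of 31.5 kcal/mol at ωB97M-V/def2-TZVP//B3LYP-D3(BJ)/def2-SVP in the gas phase, in electronic energy, above the complex of the two partners.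

And is this transition state early or late, going by bond order? The two forming bonds have made 38% of their change in bond order at the transition state, on average: by that measure (under 40% early, over 60% late) it is early; where it lies on the way, in per cent of the stretch, is another measure. Along the path the bonds change in one stage.

Now go past the saddle point and look again at O9-C1 and N6-C2. The point at 73% of the stretch of the path in which the bonds change has an electronic energy at B3LYP-D3(BJ)/def2-SVP in the gas phase of 16.2 kcal/mol above the complex of the two partners, with 1.86 Å for O9-C1 (bond order 0.59), 1.72 Å for N6-C2 (0.80).

The point at 73% of that stretch is not the path's end: its energy stands 21.3 kcal/mol above the minimum at the product end of the path. The step as drawn has a reaction energy of -5.1 kcal/mol at B3LYP-D3(BJ)/def2-SVP in the gas phase, in electronic energy, between the minima at the two ends of the path.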